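`CO[C@@:6]12[CH:8]=[CH:1][C@@H:10]([O:9][C:7]1=O)[C:2](SC)=[CH:5]2`

What changes in the loss of carbon dioxide when the group on C2 goes from methylthio to trifluoromethyl?

Begin with what both reactions share, which is one labelled skeleton, drawn for the methylthio case as `CO[C@@:6]12[CH:8]=[CH:1][C@@H:10]([O:9][C:7]1=O)[C:2](SC)=[CH:5]2>>CO[c:6]1[cH:8][cH:1][cH:10][c:2](SC)[cH:5]1.O=[C:7]=[O:9]` and for the trifluoromethyl case as `CO[C@@:6]12[CH:8]=[CH:1][C@@H:10]([O:9][C:7]1=O)[C:2](C(F)(F)F)=[CH:5]2>>CO[c:6]1[cH:8][cH:1][cH:10][c:2](C(F)(F)F)[cH:5]1.O=[C:7]=[O:9]`. Each starts from a six-membered carbon ring spanned by a lactone bridge. Read the labels slowly. C7 and O9 form the bridge, joining C6 to C10, and C6 also carries the methoxy group. In both reactions C6-C7 breaks and C10-O9 breaks in the same step. O9-C7 rises to a double bond, and the bridge leaves as carbon dioxide. The carbon ring stays behind as a benzene ring.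

Only the group on C2 differs. C2 is an end of neither breaking bond. It sits next to C10, an end of C10-O9, while C5 stands between C2 and C6, the ring end of C6-C7. That leaves several open questions. How high is the barrier with each group? How long is each breaking bond at the saddle point? How evenly do the two bonds break? Where does each reaction end?

We need a convention for the energies: energies are given in electronic energy at ωB97M-V/def2-TZVP//B3LYP-D3(BJ)/def2-SVP in the gas phase, unless something else is named, and a barrier is counted from the reactant at its lowest located minimum. For the barrier itself, going from the trifluoromethyl member to the methylthio member raises the barrier in electronic energy above the reactant at its lowest located minimum at ωB97M-V/def2-TZVP//B3LYP-D3(BJ)/def2-SVP in the gas phase by 2.3 kcal/mol, from 17.5 kcal/mol to 19.8 kcal/mol.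

Now look at each saddle point in turn. The bond to ask about at once is C10-O9, the one beside the changed group. The methylthio structure shows a C10-O9 distance of 1.86 Å at the transition state of the methylthio member, and the trifluoromethyl structure shows a C10-O9 distance of 1.83 Å at the transition state of the trifluoromethyl member.

For a measure of bond change, the bond orders are of Wiberg's kind, in the IAO basis, at B3LYP-D3(BJ)/def2-SVP. Then comes C6-C7, the breaking bond across the ring from C10: the two members are about the same in the C6-C7 distance and the mean share of their change in bond order that the two breaking bonds have made, all at the transition state.

How evenly do the two bonds change? The synchronicity at the transition state of the trifluoromethyl member, 0.91, is larger than that at the transition state of the methylthio member, 0.85. And where along the path does each saddle point stand? Here, the transition state is early in both members.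

Now follow the step to its end, with carbon dioxide gone and the benzene ring made: the reaction energy in electronic energy between the separate, relaxed molecules of the two sides at ωB97M-V/def2-TZVP//B3LYP-D3(BJ)/def2-SVP in the gas phase for the trifluoromethyl member, -49.8 kcal/mol, is lower than that for the methylthio member, -46.5 kcal/mol.

You can also read the two barriers with the method used for the geometries, and set them beside the pair you met at the start: the barrier in electronic energy above the reactant at its lowest located minimum at B3LYP-D3(BJ)/def2-SVP in the gas phase for the trifluoromethyl member, 12.6 kcal/mol, is lower than that for the methylthio member, 14.6 kcal/mol.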